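The bonds to make in `N#CC[N:5]=[N+:4]=[N-:7].CS[C:1]#[CH:9]>>CS[c:1]1[n:7][n:4][n:5](CC#N)[cH:9]1` are N5-C9 and N7-C1; nothing is cut outright, and what gives way is bond order in N4-N7 and C9-C1. Take the two starting materials in turn. The azide is a chain of three nitrogens, N5, N4 and N7, with the positive formal charge on the middle atom N4 and the negative one on the end atom N7. N5, the other end, carries a methylene group, and that methylene carries the cyano group. The alkyne is a terminal one: C9 has the hydrogen, C1 has the sulfur, and the sulfur has a methyl group.

Now join the ends. N5 goes to C9 and N7 goes to C1, so the substituted nitrogen meets the carbon with the hydrogen, and the charged end nitrogen meets the carbon with the sulfur. Joining the ends the opposite way round gives an isomer with the two substituents on neighbouring ring atoms; that isomer is not the product drawn here. Walk round the product: C1, N7, N4, N5, C9 and back to C1, a ring of five atoms with three nitrogens in a row and two carbons side by side. The formal charges of the azide are gone, and the product is drawn neutral at every atom. The methylthio group stays on C1, the cyanomethyl group stays on N5 and the hydrogen stays on C9, so C9 stands between the two substituted ring atoms. C9-C1 is a triple bond in the alkyne and a ring bond in the product. N4-N7 is a double bond in the azide and a ring bond in the product. The cyano group comes through unchanged as drawn. Every atom of both starting materials ends up in the product, and both new bonds belong to the same step. What does it cost to get there?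

Each number in a solvent rests on single points at the gas-phase geometries, in electronic energy at B3LYP-D3(BJ)/def2-SVP, and is set against the gas phase; the barrier is counted from the complex of the two partners; up to 0.5 kcal/mol counts as about the same. The calculation gives this step a barrier of 17.1 kcal/mol in the gas phase. For acetonitrile, the conductor-like model lowers the barrier by 0.1 kcal/mol; SMD lowers it by 0.8 kcal/mol: the first counts as about the same as in the gas phase. For toluene, the conductor-like model leaves the barrier unchanged to the tenth of a kcal/mol; SMD lowers it by 0.8 kcal/mol: the first counts as about the same as in the gas phase. Between the two solvents in the conductor-like model the barrier differs by 0.1 kcal/mol, which counts as about the same. The charges are IAO charges. The labelled atoms are the azide nitrogens N5, N4 and N7 and the alkyne carbons C1 and C9, where N5-C9 and N7-C1 form and N4-N7 and C9-C1 change in bond order. The labelled atoms bear 0.22 e less charge, whatever its sign, at the transition state than at the reactant end of the path. Take 100 steps computed alike whose labelled atoms bear over 0.10 e less charge, signs aside, at the transition state: acetonitrile in the conductor-like model lowers the barrier in 31 of them, leaves it about the same in 36 and raises it in 33; this step is among the 36 with about the same barrier; in SMD acetonitrile lowers this step's barrier.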